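Notes to self, starting with what hangs on the reacting atoms in `[H]/[N:9]=[CH:2]\[C:4](N)=[CH:5]\C>>C[CH:5]1[NH:9][CH:2]=[C:4]1N`: C4 carries an amino group, C5 carries a methyl group and one hydrogen, C2 carries one hydrogen, and N9 carries one hydrogen and no carbon substituent. The steps classed with this one are steps that start from one molecule, taken from a public data set and computed anew; they share one pattern of bonds with it: a carbon-nitrogen bond forms, a carbon-carbon single bond becomes a double bond, a carbon-carbon double bond becomes a single bond and a carbon-nitrogen double bond becomes a single bond. The sorting looks at the changing bonds and at which of them share an atom, at nothing beyond in the molecule; the members hold up to 9 non-hydrogen atoms. The reactant is a single open chain, an imine joined through C2 to an alkene: N9 is doubly bonded to C2, C2 is singly bonded to C4, and C4 is doubly bonded to C5. N9 and C5 are the two ends of this four-atom stretch. Worth keeping straight: the amino group stands on the inner alkene carbon, right next to C2, and the methyl group stands on the outer one. The step is a ring closure inside the one molecule. C5-N9 forms and joins the two ends. C4-C5 drops to a single bond, C2-N9 drops to a single bond, and C4-C2 rises to a double bond. At the saddle point the reacting atoms form a ring of four atoms. The product is a four-membered ring with its one double bond between C2 and C4; N9 now bears two ring carbons and its hydrogen, and C5 bears N9, the methyl group and one hydrogen. Both barriers count from the minimum at the reactant end of the path, at B3LYP-D3(BJ)/def2-SVP in the gas phase, with geometries and harmonic frequencies of that level; in this class one molecule passes through the saddle point. To the electronic barrier is added the change in zero-point energy, the energy that a molecule's vibrations keep even at absolute zero. This step's barrier: 53.3 kcal/mol in electronic energy, 52.6 kcal/mol with zero-point energy; the correction is -0.7 kcal/mol. Among 212 steps of this class the correction runs from -2.0 kcal/mol to -0.8 kcal/mol in four cases of five, with -1.3 kcal/mol as its median; the step told here lies over that range. With 1.3 kcal/mol taken off, the electronic barrier met the barrier with zero-point energy within 0.7 kcal/mol in at least four of five counted steps; the same serves for a further step of the class. 53.3 kcal/mol less 1.3 kcal/mol leaves 52.0 kcal/mol; computed: 52.6 kcal/mol; the gap, 0.6 kcal/mol, lies inside the margin; the margin is the longer of that range's two sides from the median, so a step beyond the end nearer the median can still lie inside it.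

How often such an estimate holds was counted on some computed cases of the class; for further cases it may hold less often.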